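`C[CH:6](C)[S:5][S@@:2](c1cccnc1)=[O:7]`

Two methyl groups and H6 sit on C6, and S5 joins C6 to S2, which also carries O7 and a pyridyl ring. What exactly changes? The step as drawn is `C[CH:6](C)[S:5][S@@:2](c1cccnc1)=[O:7]>>C[C:6](C)=[S:5].c1cncc([S:2][OH:7])c1`. As drawn, from left to right, this step is a syn elimination of a thiosulfinate over five centres, giving a thiocarbonyl compound and a sulfenic acid. H6-O7 forms, H6-C6 breaks and S5-S2 breaks, while C6-S5 rises to a double bond and S2-O7 drops to a single bond.

What might be expected from the structures alone? The forecaster reasoned that the tertiary carbon-hydrogen bond on C6 was the weakest available. It reasoned that the two methyl groups should stabilise the developing carbon-sulfur double bond and lower the barrier. The forecaster expected S5-S2 to be almost entirely broken at the saddle point. The forecaster concluded with a figure for the barrier. For the overall balance the forecaster reasoned that the bonds formed were together weaker than the bonds broken. It thought the carbon-sulfur pi bond especially weak. It expected the step to be uphill in electronic energy.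

How high is the saddle point, and in which energy? What follows is electronic energy at ωB97M-V/def2-TZVP on geometries from B3LYP-D3(BJ)/def2-SVP in the gas phase, with each barrier counted from the reactant at its lowest located minimum, wherever nothing else is named. On that footing the calculation places the saddle point at a 29.7 kcal/mol barrier above the reactant at its lowest located minimum, in electronic energy at ωB97M-V/def2-TZVP//B3LYP-D3(BJ)/def2-SVP in the gas phase. The blind forecast of 28.0 kcal/mol for the barrier in electronic energy above the reactant at its lowest located minimum at ωB97M-V/def2-TZVP//B3LYP-D3(BJ)/def2-SVP in the gas phase proved 1.7 kcal/mol too low, which counts as a hit.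

What does a bare electronic energy leave out? Zero-point energy brings a 25.8 kcal/mol barrier above the reactant at its lowest located minimum, in electronic energy with zero-point energy at ωB97M-V/def2-TZVP//B3LYP-D3(BJ)/def2-SVP in the gas phase. Enthalpy comes out as a 25.7 kcal/mol barrier above the reactant at its lowest located minimum, in enthalpy at ωB97M-V/def2-TZVP//B3LYP-D3(BJ)/def2-SVP in the gas phase. Free energy comes next, as a 25.9 kcal/mol barrier above the reactant at its lowest located minimum, in free energy (harmonic, 1 atm) at ωB97M-V/def2-TZVP//B3LYP-D3(BJ)/def2-SVP in the gas phase. Does the treatment of low modes shift it? The calculation has a 25.9 kcal/mol barrier above the reactant at its lowest located minimum, in free energy (low modes after Grimme, 1 atm) at ωB97M-V/def2-TZVP//B3LYP-D3(BJ)/def2-SVP in the gas phase. For dissolved molecules, the standard state of a free energy is the fixed reference concentration to which each species is referred. Does that reference matter here? The saddle point then stands at a 25.9 kcal/mol barrier above the reactant at its lowest located minimum, in free energy (harmonic, 1 M) at ωB97M-V/def2-TZVP//B3LYP-D3(BJ)/def2-SVP in the gas phase, and at a 25.9 kcal/mol barrier above the reactant at its lowest located minimum, in free energy (low modes after Grimme, 1 M) at ωB97M-V/def2-TZVP//B3LYP-D3(BJ)/def2-SVP in the gas phase. And on the cheaper footing of the geometries? At B3LYP-D3(BJ)/def2-SVP in the gas phase, free energy (low modes after Grimme, 1 M) in place of electronic energy lowers the barrier, counted from the reactant at its lowest located minimum, by 3.8 kcal/mol.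

How much rests on the choice of method? Level after level on the same structures (the saddle point and the minima on both sides, from B3LYP-D3(BJ)/def2-SVP), the barrier in electronic energy above the reactant at its lowest located minimum in the gas phase reads 16.9 kcal/mol at B3LYP-D3(BJ)/def2-SVP, 22.9 kcal/mol at M06-2X/6-31G(d), 23.9 kcal/mol at ωB97X-D/6-311+G(d,p), 29.8 kcal/mol at ωB97X-D/def2-TZVP and 29.7 kcal/mol at ωB97M-V/def2-TZVP. How large is each change? To begin with, in electronic energy in the gas phase, the change from B3LYP-D3(BJ)/def2-SVP to M06-2X/6-31G(d)//B3LYP-D3(BJ)/def2-SVP raises the barrier, counted from the reactant at its lowest located minimum, by 6.0 kcal/mol. Next, in electronic energy in the gas phase, the change from B3LYP-D3(BJ)/def2-SVP to ωB97X-D/6-311+G(d,p)//B3LYP-D3(BJ)/def2-SVP raises the barrier, counted from the reactant at its lowest located minimum, by 7.0 kcal/mol. Then, in electronic energy in the gas phase, the change from B3LYP-D3(BJ)/def2-SVP to ωB97X-D/def2-TZVP//B3LYP-D3(BJ)/def2-SVP raises the barrier, counted from the reactant at its lowest located minimum, by 12.9 kcal/mol.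

Does a surrounding medium move the saddle point? At B3LYP-D3(BJ)/def2-SVP, in electronic energy, a conductor-like polarizable continuum model of acetonitrile in place of the gas phase moves the barrier, counted from the reactant at its lowest located minimum, by 0.9 kcal/mol: the two values count as about the same; at B3LYP-D3(BJ)/def2-SVP, in electronic energy, the SMD (solvation model based on density) continuum model of acetonitrile in place of the gas phase moves the barrier, counted from the reactant at its lowest located minimum, by 0.4 kcal/mol: the two values count as about the same. The other medium gives its own answer: at B3LYP-D3(BJ)/def2-SVP, in electronic energy, a conductor-like polarizable continuum model of toluene in place of the gas phase moves the barrier, counted from the reactant at its lowest located minimum, by 0.5 kcal/mol: the two values count as about the same; at B3LYP-D3(BJ)/def2-SVP, in electronic energy, the SMD (solvation model based on density) continuum model of toluene in place of the gas phase moves the barrier, counted from the reactant at its lowest located minimum, by 0.0 kcal/mol: the two values count as about the same.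

Where does the step lead? The path ends on a reaction energy of 5.7 kcal/mol between the minima at the two ends of the path, in electronic energy at ωB97M-V/def2-TZVP//B3LYP-D3(BJ)/def2-SVP in the gas phase. The calculation also finds a reaction energy of -4.0 kcal/mol between the minima at the two ends of the path, in electronic energy at B3LYP-D3(BJ)/def2-SVP in the gas phase. It further gives a reaction energy of 15.8 kcal/mol between the separate, relaxed molecules of the two sides, in electronic energy at ωB97M-V/def2-TZVP//B3LYP-D3(BJ)/def2-SVP in the gas phase. The blind forecast of 12.0 kcal/mol for the reaction energy in electronic energy between the separate, relaxed molecules of the two sides at ωB97M-V/def2-TZVP//B3LYP-D3(BJ)/def2-SVP in the gas phase proved 3.8 kcal/mol too low.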